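The reactant `FC(F)(F)[N:10]1[C:1](c2ccccc2)=[CH:6][C:8](=[O:5])[C:7]1=[O:4]` is a five-membered ring of N10, C1, C6, C8 and C7, and the groups on these atoms can be read directly from the drawing. N10 carries a trifluoromethyl group. C1, bonded to N10 and to C6, carries a phenyl group. C6 carries a hydrogen and is joined to C1 by the one carbon-carbon double bond of the five-membered ring. C8 and C7 are adjacent carbonyl carbons, with O5 on C8 and O4 on C7. C7 therefore has N10, C8 and O4 as its neighbours, so one carbonyl group stands directly on the nitrogen that bears the trifluoromethyl group, and the other stands next to the hydrogen-bearing C6.

The step as drawn is `FC(F)(F)[N:10]1[C:1](c2ccccc2)=[CH:6][C:8](=[O:5])[C:7]1=[O:4]>>FC(F)(F)/[N:10]=[C:1](\c1ccccc1)[CH:6]=[C:8]=[O:5].[C-:7]#[O+:4]`. The step drawn here, read from left to right, is a loss of carbon monoxide from a pyrrole-2,3-dione to an imidoylketene.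

Two bonds break in this step, N10-C7 and C7-C8, and both of them are bonds to the same carbon. C7 departs with O4 as carbon monoxide, which is drawn with a triple bond between these two atoms, a formal negative charge on C7 and a formal positive charge on O4. With C7 gone, the five-membered ring is open, and the remaining ring atoms make up a chain running N10, C1, C6, C8, with O5 at its end. The drawn bonds along this chain change in turn. N10-C1 rises to a double bond, which gives the imine unit of the product. C6-C1 drops to a single bond. C8-C6 rises to a double bond, and C8 stands in the product as the middle carbon of the ketene unit, with C6 on one side and O5 on the other.

The substituents pass into the product as they were drawn: the trifluoromethyl group stays on N10, the phenyl group stays on C1, and the hydrogen stays on C6. Counting neighbours gives the same account atom by atom. N10 has three neighbours in the reactant and two in the product, C8 likewise has three and then two, and C1 has three on both sides of the arrow.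

Counted from the minimum at the reactant end of the path, the energies are electronic, at B3LYP-D3(BJ)/def2-SVP in the gas phase; how far a bond has come is measured by the share made of its change in Wiberg bond order from end to end of the path. The barrier comes to 35.7 kcal/mol, the reaction energy to +26.2 kcal/mol. The saddle point in numbers: N10-C7 2.18 Å (bond order 0.24) and C7-C8 2.14 Å (bond order 0.32). There the two breaking bonds have come 71% of their way on the mean; in its class, 227 steps computed alike, the median is 74% and eight of ten lie between 71% and 77%: this step lies at the lower edge of that span, within a point of its end. Cut in two at their median reaction energy, +38.0 kcal/mol, these steps part so: the less uphill half has its saddle points at a median of 73%, the other half at 76%: in this class the bonds have come less far at the saddle points of the less uphill steps; this step is of the less uphill half. Its class beside two others computed alike, in the order of their median reaction energies; each gives that median and the median of how far the bonds have come at the saddle points: a gas-phase four-centre addition of a single alcohol molecule across the two carbons of a ketene, 30 steps: -38.7 kcal/mol, 46%; a six-electron ring closure of a dienylketene to a cyclohexa-2,4-dienone, 176 steps: -29.4 kcal/mol, 26%; this step's class, 227 steps: +38.0 kcal/mol, 74%. Within 3 points of the median of this step's class: there lie eight of ten or more of its steps, and so much a next step of the class has to allow for; less far the less uphill that next step is. This step's reaction energy is better taken from ωB97M-V/def2-TZVP, which on the same geometries gives +16.8 kcal/mol. At ωB97M-V/def2-TZVP the median reaction energy for this step's class would be about +29 kcal/mol in place of +38.0 kcal/mol.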